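Start with what sits on the reacting atoms as drawn in `COc1cccc([C:5](=[O:1])/[CH:8]=[C:6](/C)[O:9][SiH3:2])c1>>COc1cccc(/[C:5]([O:1][SiH3:2])=[CH:8]/[C:6](C)=[O:9])c1`. The step drawn here, read from left to right, is a 1,5-shift of a silyl group between the two oxygens of a silyl enol ether of a 1,3-dicarbonyl compound.

In the reactant, C5 is a ketone carbon. It carries O1 as its carbonyl oxygen, and besides C8 it bears a benzene ring with a methoxy group meta to the point of attachment. C8 carries one hydrogen and is joined to C5 by a single bond and to C6 by a double bond. C6 carries a methyl group and O9, and O9 carries Si2, a silicon with three hydrogens on it and no carbon. The C8-C6 double bond is drawn with C5 and O9 on the same side. Read from one oxygen to the other, the reacting atoms make an open chain of five, O1, C5, C8, C6 and O9, with Si2 on the O9 end.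

Now the bonds. O9-Si2 breaks and O1-Si2 forms, and Si2 keeps its three hydrogens. C5-C8 rises to a double bond, and C8-C6 drops to a single bond. O1-C5 drops to a single bond, and C6-O9 rises to a double bond.

What is new in the product: C5 now bears the silylated oxygen O1 next to the benzene ring, and C6 is a methyl ketone carbon with O9 as its carbonyl oxygen. The new double bond is drawn with O1 and C6 on the same side.

On geometries from B3LYP-D3(BJ)/def2-SVP throughout: electronic energies in the gas phase, with barriers from the reactant at its lowest located minimum. Between B3LYP-D3(BJ)/def2-SVP and ωB97M-V/def2-TZVP this step's barrier moves by +0.2 kcal/mol: from 4.3 kcal/mol to 4.5 kcal/mol. Of its class 49 steps are computed alike: for them that move has a median of +0.1 kcal/mol, and eight of ten lie between -0.5 kcal/mol and +0.5 kcal/mol: this step lies inside that span. A small median move, +0.1 kcal/mol: on a next step of this class computed alike allow for 0.6 kcal/mol around the barrier at B3LYP-D3(BJ)/def2-SVP with the median added: so near the sum came to the barrier at ωB97M-V/def2-TZVP in eight of ten or more of these steps. Held against this step: the sum, 4.4 kcal/mol, lies 0.1 kcal/mol from the barrier at ωB97M-V/def2-TZVP, 4.5 kcal/mol: inside the allowance.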